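Which bonds change, and between which labelled atoms, when the two molecules of this step react: `C[c:5]1[n:7][cH:2][cH:9][n:8][n:1]1.C[C:3](C)=[CH2:11]>>C[C@:5]12[N:7]=[CH:2][C@H:9]([N:8]=[N:1]1)[C:3](C)(C)[CH2:11]2`?

The azine `C[c:5]1[n:7][cH:2][cH:9][n:8][n:1]1` carries a methyl group on C5, and C5 stands between the ring nitrogens N1 and N7. C9 bears a hydrogen and stands between N8 and C2. The alkene `C[C:3](C)=[CH2:11]` has two methyl groups on C3 and two hydrogens on its methylene end, C11. As drawn, from left to right, this step is a Diels-Alder reaction of an azine with an alkene.

The azine is a six-membered ring of three nitrogens and three carbons, running C5, N7, C2, C9, N8, N1 and back to C5. The two ring carbons that react, C5 and C9, are linked on one side through N7 and C2 and on the other through N1 and N8. C2, with its hydrogen, takes no new bond to the alkene.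

Two bonds form. C5-C11 joins the ring carbon with the methyl group to the methylene end of the alkene. C9-C3 joins the ring carbon with the hydrogen to the alkene carbon with the two methyl groups. C11-C3 drops to a single bond. In the former ring, N1-N8 rises to a double bond and N7-C2 rises to a double bond, while C5-N1, C5-N7, N8-C9 and C2-C9 each drop to a single bond.

The product has a bicyclic skeleton with C5 and C9 as its bridgeheads, joined by three bridges of two atoms each: N7 with C2, N1 with N8, and C11 with C3. C5 now bears its methyl group and C11, C9 bears its hydrogen and C3, and C3 bears its two methyl groups, C9 and C11.

In this class two molecules meet at the saddle point; level, geometries and harmonic frequencies: B3LYP-D3(BJ)/def2-SVP, gas phase; both barriers count from the separated molecules.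

Zero-point energy is what a molecule's vibrations keep at absolute zero; a barrier takes in its change from starting point to saddle point.

In electronic energy 17.6 kcal/mol, with zero-point energy 19.4 kcal/mol: this reaction's correction comes to +1.8 kcal/mol.

223 reactions counted for the class: a median correction of +1.8 kcal/mol, four in five between +1.5 kcal/mol and +2.1 kcal/mol.

Among these reactions a correction of +1.8 kcal/mol brought the electronic barrier to the one with zero-point energy, within a margin of 0.3 kcal/mol, in at least four cases in five.

Here: 17.6 kcal/mol plus 1.8 kcal/mol makes 19.4 kcal/mol, against 19.4 kcal/mol computed: 0.0 kcal/mol apart, inside the margin.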